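`Fc1ccccc1[C:5]#[N+:3][CH-:2][C:9]1=[C:6]([CH3:7])CCC1>>Fc1ccccc1/[CH:5]=[N:3]/[CH:2]=[C:9]1/CCC[C:6]1=[CH2:7]`

`CCC[C:5]#[N+:3][CH-:2][C:9]1=[C:6]([CH3:7])CCC1>>CCC/[CH:5]=[N:3]/[CH:2]=[C:9]1/CCC[C:6]1=[CH2:7]`

One class holds both reactions shown: taken from left to right as drawn, either one is a [1,6] shift of hydrogen from a methyl group, cis to the dipole on the far carbon of the vinyl group, to the nitrile carbon of a C-vinyl nitrile ylide, giving a 2-azatriene.

Both reactions are built on one core: a five-membered carbon ring with a methyl group on one alkene carbon and the ylide chain on the neighbouring one. In labels, the left-hand side of each reaction has C6 bearing the methyl carbon C7, which holds H7. C6 is double-bonded to C9, and C9 is joined to C2, a carbon with one hydrogen and a formal negative charge. C2 is bonded to N3, which has a formal positive charge. The chain ends in a carbon-nitrogen triple bond, with C5 as its carbon.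

On the right-hand side the formal charges are gone. The new bond is H7-C5, and H7-C7 is lost. C7-C6 rises to a double bond, so C7 is a methylene end on the ring. C9-C2 rises to a double bond, and C6-C9 drops to a single bond. The carbon-nitrogen triple bond of the left-hand side is a double bond on the right.

The one group that is changed stands on C5. In the 2-fluorophenyl member it is a benzene ring joined to C5 through one ring carbon, with fluorine on the ring carbon next to that one. In the propyl member it is a straight three-carbon chain joined to C5 through its end carbon. On both sides C5 holds this group, and C5 is an atom whose bonds change.

Reaction energies are ranked with their signs, the more negative being the lower, and not ranked at 1.0 kcal/mol or less apart; for both members the reaction energy is taken between the reactant and the product, each at its lowest located minimum, right-hand side less left-hand side; gas phase and electronic energy are common to the four reaction energies; the same structures, those optimised at B3LYP-D3(BJ)/def2-SVP, are used at both levels.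

For the reaction energy at M06-2X/def2-TZVP the calculation returns -24.2 kcal/mol for the 2-fluorophenyl member and -22.2 kcal/mol for the propyl member; the 2-fluorophenyl member's reaction energy is the lower of the two, by 2.0 kcal/mol.

At ωB97M-V/def2-TZVP the 2-fluorophenyl member shows a reaction energy of -25.1 kcal/mol, the propyl member one of -23.8 kcal/mol; the 2-fluorophenyl member's reaction energy is the lower of the two, by 1.3 kcal/mol.

Subtracting the 2-fluorophenyl member's reaction energy from the propyl member's gives the energy of a formal exchange: the propyl member's reaction forwards, the 2-fluorophenyl member's backwards.

On going from M06-2X/def2-TZVP to ωB97M-V/def2-TZVP the reaction energy of the 2-fluorophenyl member shifts by -0.9 kcal/mol, the one of the propyl member by -1.6 kcal/mol; the difference was +2.0 kcal/mol and becomes +1.3 kcal/mol: a change of 0.7 kcal/mol.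

The count for this class covers 123 pairs built from 113 reactions: signs aside, the median is 1.0 kcal/mol for a reaction energy's shift and 0.4 kcal/mol for a difference's change, and 0.6 kcal/mol bounds the change in eight pairs out of ten; 85 pairs can be ranked at M06-2X/def2-TZVP, and at ωB97M-V/def2-TZVP the ranking is unchanged in 70, reversed in none and lost, as too close, in 15; this pair is one of the pairs counted for the class.

On a further pair from this class, the difference at ωB97M-V/def2-TZVP can be put equal to the one at M06-2X/def2-TZVP, a rule that is off by 0.6 kcal/mol or less eight times out of ten; in 70 of the 85 ranked pairs the lower member stays the same; single reaction energies are shifted at least twice as much, 1.0 kcal/mol against 0.4 kcal/mol in the median; what is measured is the change of level, not the error of either level.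

Carried over unchanged, this pair's difference would be off by 0.7 kcal/mol, outside the 0.6 kcal/mol allowed; the 2-fluorophenyl member stays the lower member, at M06-2X/def2-TZVP and at ωB97M-V/def2-TZVP.

How often such an estimate holds was counted on some computed cases of the class; for further cases it may hold less often.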